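In the reaction `C[CH2:2][S:5][S@@:4](CC#N)=[O:6]>>C[CH:2]=[S:5].N#CC[S:4][OH:6]`, C2 carries a methyl group and H2 and is bonded to S5. S5 is bonded to S4, and S4 carries O6 and a cyanomethyl group.

As drawn, from left to right, this step is a syn elimination of a thiosulfinate over five centres, giving a thiocarbonyl compound and a sulfenic acid.

Which bonds change? H2-O6 forms, and H2-C2 and S5-S4 break. C2-S5 rises to a double bond and S4-O6 drops to a single bond, as the drawn products show. The reacting atoms H2, C2, S5, S4 and O6 form a ring of five atoms at the transition state.

What might the structures alone suggest about the energies? The forecaster reasoned that the weak sulfur-sulfur bond would make the cleavage cost less than a carbon-sulfur bond would. It expected the barrier to stay somewhat below that of a carbon sulfoxide elimination. On the energy balance, the forecaster reasoned that a strong carbon-hydrogen bond and a sulfur-sulfur bond would be traded for an oxygen-hydrogen bond and the second bond of a thiocarbonyl. It expected that second bond to be poor, and it expected the step to end uphill in electronic energy.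

How high is the saddle point? Unless something else is named, an energy here is an electronic energy at ωB97M-V/def2-TZVP on geometries from B3LYP-D3(BJ)/def2-SVP in the gas phase and a barrier is counted from the reactant at its lowest located minimum. For this step the calculation gives a barrier that comes to 28.3 kcal/mol in electronic energy above the reactant at its lowest located minimum at ωB97M-V/def2-TZVP//B3LYP-D3(BJ)/def2-SVP in the gas phase. The blind forecast of 30.0 kcal/mol for the barrier in electronic energy above the reactant at its lowest located minimum at ωB97M-V/def2-TZVP//B3LYP-D3(BJ)/def2-SVP in the gas phase came out 1.7 kcal/mol too high, which counts as a hit.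

From where is the barrier counted? The path has a minimum of its own at the reactant end, and that is a second starting point. From it the step shows a barrier that comes to 28.0 kcal/mol in electronic energy above the minimum at the reactant end of the path at ωB97M-V/def2-TZVP//B3LYP-D3(BJ)/def2-SVP in the gas phase.

What happens when the same geometries go to other levels? The barrier in electronic energy above the reactant at its lowest located minimum in the gas phase, always with the saddle point and the minima on both sides as optimised at B3LYP-D3(BJ)/def2-SVP, comes to 17.9 kcal/mol at B3LYP-D3(BJ)/def2-SVP, 22.4 kcal/mol at B3LYP-D3(BJ)/6-31G(d), 26.4 kcal/mol at M06-2X/def2-TZVP, 28.8 kcal/mol at ωB97X-D/def2-TZVP and 28.3 kcal/mol at ωB97M-V/def2-TZVP. Three shifts measure the distance from the level of the geometries. Keeping the functional, from B3LYP-D3(BJ)/def2-SVP to B3LYP-D3(BJ)/6-31G(d)//B3LYP-D3(BJ)/def2-SVP the barrier, counted from the reactant at its lowest located minimum, rises by 4.5 kcal/mol; both barriers are in electronic energy in the gas phase. With a change of functional as well, from B3LYP-D3(BJ)/def2-SVP to M06-2X/def2-TZVP//B3LYP-D3(BJ)/def2-SVP the barrier, counted from the reactant at its lowest located minimum, rises by 8.5 kcal/mol; both barriers are in electronic energy in the gas phase. For the other change of functional, from B3LYP-D3(BJ)/def2-SVP to ωB97X-D/def2-TZVP//B3LYP-D3(BJ)/def2-SVP the barrier, counted from the reactant at its lowest located minimum, rises by 10.9 kcal/mol; both barriers are in electronic energy in the gas phase.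

Where does the step lead? The step shows a reaction energy that comes to 14.2 kcal/mol in electronic energy between the minima at the two ends of the path at ωB97M-V/def2-TZVP//B3LYP-D3(BJ)/def2-SVP in the gas phase. Another level gives a reaction energy that comes to 6.4 kcal/mol in electronic energy between the minima at the two ends of the path at B3LYP-D3(BJ)/def2-SVP in the gas phase. The last figure is a reaction energy that comes to 16.6 kcal/mol in electronic energy between the separate, relaxed molecules of the two sides at ωB97M-V/def2-TZVP//B3LYP-D3(BJ)/def2-SVP in the gas phase. The blind forecast of 14.0 kcal/mol for the reaction energy in electronic energy between the separate, relaxed molecules of the two sides at ωB97M-V/def2-TZVP//B3LYP-D3(BJ)/def2-SVP in the gas phase came out 2.6 kcal/mol too low.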